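`N#CC/[CH:3]=[CH:4]/[CH2:8][B:5](Cl)Cl>>N#CC[C@H:3]([CH:4]=[CH2:8])[B:5](Cl)Cl`

`Fc1ccc(/[CH:3]=[CH:4]/[CH2:8][B:5](Cl)Cl)cc1>>Fc1ccc([C@@H:3]([CH:4]=[CH2:8])[B:5](Cl)Cl)cc1`

Taken from left to right as drawn, each of the two reactions is a 1,3-borotropic shift of an allylboron compound.

The single change between the two structures is the group on C3: the cyanomethyl member carries a cyanomethyl group there, and the 4-fluorophenyl member carries a 4-fluorophenyl group. On the left-hand side of each reaction stands an allylboron compound with a trans double bond between C3 and C4, and C8 is a methylene carbon linking C4 to B5, a boron atom with two chlorines. On the right-hand side stands an isomer in which B5 is bonded to C3, and C4 and C8 make up a terminal vinyl group on that same carbon. In both members the bond B5-C3 forms and the bond B5-C8 breaks. C8-C4 rises to a double bond, and C4-C3 drops to a single bond. The changed group is bonded directly to C3 on both sides, and C3 is an atom whose bonds change. In the cyanomethyl member, a methylene carbon links C3 to the cyano group. In the 4-fluorophenyl member, a ring carbon is bonded to C3, and the fluorine stands para to that ring carbon.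

Only the level changes; the reaction energies stay electronic and in the gas phase; right-hand side less left-hand side, taken between the reactant and the product, each at its lowest located minimum: that is either member's reaction energy; which member has the lower, that is the more negative, reaction energy is said only for differences above 1.0 kcal/mol; the structures of reactants and products were optimised once, at B3LYP-D3(BJ)/def2-SVP, and both levels use them.

At M06-2X/def2-TZVP the reaction energy of the cyanomethyl member is 2.2 kcal/mol and that of the 4-fluorophenyl member 5.4 kcal/mol; the cyanomethyl member's reaction energy is the lower of the two, by 3.2 kcal/mol.

At ωB97M-V/def2-TZVP the cyanomethyl member shows a reaction energy of 2.2 kcal/mol, the 4-fluorophenyl member one of 4.4 kcal/mol: the cyanomethyl member is lower in reaction energy by 2.2 kcal/mol.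

The 4-fluorophenyl member's reaction energy less the cyanomethyl member's equals the energy of an exchange on paper, in which the 4-fluorophenyl member's reaction runs forwards and the cyanomethyl member's backwards.

The shifts from M06-2X/def2-TZVP to ωB97M-V/def2-TZVP are 0.0 kcal/mol (the cyanomethyl member) and -1.0 kcal/mol (the 4-fluorophenyl member); the difference was +3.2 kcal/mol and becomes +2.2 kcal/mol: a change of 1.0 kcal/mol.

For this class the count runs over 130 pairs, which draw on 95 reactions: 0.6 kcal/mol is the median size of a difference's change, 0.4 kcal/mol that of a reaction energy's shift; in eight pairs out of ten the change is 1.0 kcal/mol or less; ranking is possible at M06-2X/def2-TZVP for 99 pairs: at ωB97M-V/def2-TZVP the ranking comes out the same in 95, opposite in none, too close to call in 4; this pair was itself counted for the class.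

If a further pair from the class is to be judged, the difference at M06-2X/def2-TZVP serves as the estimate at ωB97M-V/def2-TZVP, to within 1.0 kcal/mol eight times out of ten; the ranking is kept in 95 of 99 ranked pairs; in this class one reaction energy alone shifts no more than a difference changes: 0.4 kcal/mol against 0.6 kcal/mol in the median; agreement between the two settings is counted; the accuracy of either level is a separate matter.

Held against that rule, this pair's difference changes by 1.0 kcal/mol, within the rule's 1.0 kcal/mol; the ranking is the same both times: the cyanomethyl member lies lower at M06-2X/def2-TZVP and at ωB97M-V/def2-TZVP.

How often such an estimate holds was counted on some computed cases of the class; for further cases it may hold less often.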